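How high is the barrier for the step on our board, and where does the step come out? Here it is, with the reacting atoms labelled: `Nc1nc(OC[CH:3]=[CH2:5])[c:7]c(SCSC2=C(C(=O)O)N3C(=O)[C@H](NC(=O)/C(=N\O)c4nc(N)sc4Cl)[C@@H]3SC2)n1>>Nc1nc2[c:7](c(SCSC3=C(C(=O)O)N4C(=O)[C@H](NC(=O)/C(=N\O)c5nc(N)sc5Cl)[C@@H]4SC3)n1)[CH2:5][CH:3]CO2`. The step is a closure of a six-membered ring by an aryl radical onto an allyl group.

Let us read the drawing atom by atom. On the left, C7 is a ring carbon with an open valence and nothing attached to it, in a ring that holds two nitrogens. Its two ring neighbours each carry a substituent: one bears the oxygen of the allyl ether, the other a sulfur of the long side chain. Along the allyl group, the oxygen is joined to a methylene, that methylene to C3, and C3 to the terminal carbon C5 by a double bond. On the right, C5 is bonded to C7, and C3 carries the unpaired electron. So C5-C7 forms, and C5-C3 falls to a single bond.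

We have two questions on the geometry. How close do C5 and C7 come at the transition state? And how much has the double bond stretched there? We write down the reactant's value: the calculation finds C5-C3 at 1.32 Å at the reactant end of the path. Beside it we place C5-C7 at 2.42 Å in the transition structure and C5-C3 at 1.34 Å in the transition structure. The right-hand side of the drawing answers with C5-C7 measuring 1.51 Å at the product end of the path and C5-C3 at 1.48 Å at the end of the path.

Now for the energy of this step. Coordinates and energies were computed with OrbMol v2, which is a neural network potential. The measure is gas-phase electronic energy, from the path's first minimum. Reaching this saddle point costs a barrier of 4.3 kcal/mol. For the ring closure as a whole, we have a reaction energy that comes to -41.7 kcal/mol between the path's two minima. The path was followed from one initial conformer. The potential stands in for ωB97M-V/def2-TZVPD.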